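Which bonds change when this N-acyl nitrile imine becomes the ring on the right, and what sits on the atoms involved?

The groups on the reacting atoms are the place to begin, and the drawing shows them: `C[C:6]#[N+:2][N-:3][C:7](c1cccc(C(F)(F)F)c1)=[O:4]>>C[c:6]1[n:2][n:3][c:7](-c2cccc(C(F)(F)F)c2)[o:4]1`

The step drawn here, read from left to right, is a ring closure of an N-acyl nitrile imine to a 1,3,4-oxadiazole.

Take the reactant atom by atom. C6 carries a methyl group and is joined to N2 by a triple bond. N2 bears a formal positive charge, and its neighbour N3 bears a formal negative charge. N3 is joined by a single bond to C7, the carbonyl carbon, whose double bond goes to O4. C7 also carries a phenyl ring, and that ring has a trifluoromethyl group at a meta position. The open chain therefore has C6 at one end and O4 at the other, with N2, N3 and C7 between them.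

The product is a neutral five-membered ring made of C6, N2, N3, C7 and O4, and neither formal charge remains. Each of its two carbons lies between a nitrogen and the oxygen: C6 between N2 and O4, C7 between N3 and O4.

One new bond appears, C6-O4, and it closes the ring. No pair of atoms loses its bond altogether. The change elsewhere is one of bond order, which we can read from the ring drawn with localised double bonds. C7-O4 drops to a single bond. N3-C7 rises to a double bond. C6-N2 goes from a triple bond to a double bond.

The two levels differ in how the energy is computed, not in the structures: the geometries are those of B3LYP-D3(BJ)/def2-SVP; reaction energies are differences between the reactant and the product, each at its lowest located minimum; the comparison is of electronic energies in the gas phase.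

The reaction energy of this step is -31.0 kcal/mol at B3LYP-D3(BJ)/def2-SVP, -30.9 kcal/mol at B3LYP-D3(BJ)/def2-TZVP, a shift of +0.1 kcal/mol.

For this class (134 counted steps), the median shift is +0.9 kcal/mol and eight of ten fall between +0.1 kcal/mol and +1.4 kcal/mol; this step is among those counted and lies at the lower end of that span.

As to a further step of the class, add 0.9 kcal/mol to the value at B3LYP-D3(BJ)/def2-SVP, and the result estimates that step's reaction energy at B3LYP-D3(BJ)/def2-TZVP, with a margin of 0.8 kcal/mol, as far as that span reaches from the median; what the margin covers is the shift's spread among the counted steps, not the error of either level.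

On this step: -31.0 kcal/mol plus 0.9 kcal/mol gives -30.1 kcal/mol; the value computed at B3LYP-D3(BJ)/def2-TZVP is -30.9 kcal/mol, 0.8 kcal/mol away, inside the margin. With the geometries unchanged, a better level, ωB97M-V/def2-TZVP, gives this step a reaction energy of -39.2 kcal/mol.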